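Before any calculation, the forecaster could see the drawn structures, the list of bonds that change, the level and the medium; it could see no number from the calculation. Partner A is `[H]/[C-:4]=[N+:2](\N)C(C)=O`, which bears N2 and C4, and partner B is `C[CH3:5]`, which bears C5 and H5. In partner A, C4 bears one hydrogen and a formal negative charge and is double-bonded to N2, which bears a formal positive charge, an acetyl group and an amino group. Partner B has only carbon-carbon and carbon-hydrogen bonds. In the product, C4 is bound to N2, C5 and the former H5. C4-H5 and C4-C5 form, C5-H5 breaks, and C4-N2 drops to a single bond.

The forecaster reasoned that C4 would behave as a carbene carbon tempered by donation from the lone pair of N2. It reasoned that this carbon would be nucleophilic and reluctant to attack a carbon-hydrogen bond in the way a bare methylene would. The forecaster pictured a single three-centre event, with the lone pair on C4 taking H5 in a hydride-like abstraction (a mistake, since a lone pair takes a proton, while a hydride goes to a carbene's empty p orbital) and C4-C5 closing as the hydrogen moved. The forecaster inferred that C5-H5 would be stretched at the transition state and that C4-C5 would still be long. The forecaster argued that the stabilised carbon and the unactivated primary bond of partner B would both add to the barrier. Disrupting the double-bond character of C4-N2 should cost energy as well. The forecaster guessed a figure for the barrier and a length for each of the two bonds. The forecaster concluded that the transition state would be central.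

The height of the barrier is the first question for the calculation. Energies are given in electronic energy at ωB97M-V/def2-TZVP//B3LYP-D3(BJ)/def2-SVP in the gas phase, unless something else is named, and a barrier is counted from the separated molecules. The calculation gives a barrier of 21.1 kcal/mol in electronic energy above the separated molecules at ωB97M-V/def2-TZVP//B3LYP-D3(BJ)/def2-SVP in the gas phase. The blind forecast of 36.0 kcal/mol for the barrier in electronic energy above the separated molecules at ωB97M-V/def2-TZVP//B3LYP-D3(BJ)/def2-SVP in the gas phase came out 14.9 kcal/mol too high.

The frontier orbitals come next. The orbital picture starts from the HOMO of partner A at -6.0 eV at B3LYP-D3(BJ)/def2-SVP and the LUMO of partner A at -1.9 eV at B3LYP-D3(BJ)/def2-SVP. Opposite them stand the HOMO of partner B at -9.3 eV at B3LYP-D3(BJ)/def2-SVP and the LUMO of partner B at 1.7 eV at B3LYP-D3(BJ)/def2-SVP. Between the two molecules, the gap from the HOMO of partner A to the LUMO of partner B at B3LYP-D3(BJ)/def2-SVP, 7.8 eV, is larger than the gap from the HOMO of partner B to the LUMO of partner A at B3LYP-D3(BJ)/def2-SVP, 7.4 eV.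

Then comes the path itself. The path runs in one stage, and the saddle point carries a single imaginary frequency of 1123i cm-1. At the transition state, three of the named atoms form a ring, and one changing bond lies outside it. The imaginary mode can be taken bond by bond. Of the stretching of the three forming and breaking bonds in the imaginary mode, C5-H5 makes up 78%. Of the stretching of the three forming and breaking bonds in the imaginary mode, C4-H5 makes up 21%. Of the stretching of the three forming and breaking bonds in the imaginary mode, C4-C5 makes up 1%.

The geometry of the saddle point can now be followed along each bond. On the side of the hydrogen's new partner stand C4-H5 at 1.22 Å at the transition state and C4-H5 at 1.10 Å at the product end of the path. The path takes the carbon-hydrogen bond of partner B from C5-H5 at 1.10 Å at the reactant end of the path to C5-H5 at 1.38 Å at the transition state. The forecast of 1.38 Å for C5-H5 came out exactly right, which counts as a hit. The new carbon-carbon bond has C4-C5 at 1.53 Å at the product end of the path, set against C4-C5 at 2.24 Å at the transition state. The forecast of 2.15 Å for C4-C5 came out 0.09 Å too short, which counts as a hit.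

Electronic structure is the remaining topic. By bond order is meant the Wiberg bond order in the IAO basis, by charge the IAO charge, at B3LYP-D3(BJ)/def2-SVP. For C4 the path runs from -0.31 e on C4 at the reactant end of the path to -0.29 e on C4 at the transition state. For H5 it runs from 0.12 e on H5 at the reactant end of the path to 0.18 e on H5 at the transition state. For C5 it runs from -0.38 e on C5 at the reactant end of the path to -0.31 e on C5 at the transition state. The saddle point has a C4-H5 bond order of 0.60, a C4-C5 bond order of 0.52 and a C5-H5 bond order of 0.34. Beside these stands a C4-N2 bond order of 1.23. C4-H5 stands at 63% of its change in bond order. C4-C5 stands at 52% of its change in bond order. C5-H5 stands at 65% of its change in bond order. On average the three forming and breaking bonds stand at 60% of their change in bond order. On the look of the saddle point, the blind forecast that the transition state would be central holds: this is a central transition state.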